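In the reactant `C/[N:8]=[N+:7](/[O-:6])[CH2:2]O` the carbon C2 is a methylene group that bears a hydroxyl group and is bonded to N7. N7 carries a formal positive charge and holds three neighbours: C2, the oxygen O6 with its formal negative charge, and N8, to which it is drawn doubly bonded. N8 in turn carries a methyl group. In the product `C/[N:8]=[N:7]/[O:6][CH2:2]O` the same methylene carbon sits on O6, both formal charges are gone, and N7 is left with O6 and N8 alone. Reading the two drawings side by side, C2-N7 breaks and C2-O6 forms. The hydroxymethyl group thus passes from nitrogen to the neighbouring oxygen within one molecule. At the saddle point C2, O6 and N7 form a three-membered ring of reacting atoms, while N8 stays outside that ring, joined to it through N7-N8.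

The saddle point and the minima on both sides of it were optimised at B3LYP-D3(BJ)/def2-SVP in the gas phase, and the other levels are single points on those geometries. How high is the barrier of this migration, and how far does the number depend on the level that is named with it? As a convention, what follows is electronic energy at B3LYP-D3(BJ)/def2-SVP in the gas phase wherever nothing else is named, with each barrier counted from the minimum at the reactant end of the path.

For the climb from `C/N=[N+](/[O-])CO` to the saddle point, on the geometries optimised at B3LYP-D3(BJ)/def2-SVP, the saddle point's and those of the minima on both sides, the barrier in electronic energy above the minimum at the reactant end of the path in the gas phase comes to 48.5 kcal/mol at B3LYP-D3(BJ)/def2-SVP, 47.6 kcal/mol at B3LYP/def2-SVP, 52.5 kcal/mol at M06-2X/def2-TZVP and 49.0 kcal/mol at ωB97M-V/def2-TZVP.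

The energy between the two ends of the path is a separate question. The geometry's own level yields a -14.6 kcal/mol reaction energy in electronic energy between the minima at the two ends of the path at B3LYP-D3(BJ)/def2-SVP in the gas phase. With the dispersion term left out, the result is a -16.3 kcal/mol reaction energy in electronic energy between the minima at the two ends of the path at B3LYP/def2-SVP//B3LYP-D3(BJ)/def2-SVP in the gas phase. Next in the series stands a -18.4 kcal/mol reaction energy in electronic energy between the minima at the two ends of the path at M06-2X/def2-TZVP//B3LYP-D3(BJ)/def2-SVP in the gas phase. The remaining level returns a -18.7 kcal/mol reaction energy in electronic energy between the minima at the two ends of the path at ωB97M-V/def2-TZVP//B3LYP-D3(BJ)/def2-SVP in the gas phase.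

What remains is the set of shifts in the barrier against the geometry's own level, taken in the same order. As for the dispersion term, at B3LYP-D3(BJ)/def2-SVP, in electronic energy, the D3(BJ) dispersion term moves the barrier, counted from the minimum at the reactant end of the path, by 0.9 kcal/mol, which counts as about the same. For the next level, in electronic energy in the gas phase, the change from B3LYP-D3(BJ)/def2-SVP to M06-2X/def2-TZVP//B3LYP-D3(BJ)/def2-SVP raises the barrier, counted from the minimum at the reactant end of the path, by 4.0 kcal/mol. Finally, in electronic energy in the gas phase, the change from B3LYP-D3(BJ)/def2-SVP to ωB97M-V/def2-TZVP//B3LYP-D3(BJ)/def2-SVP moves the barrier, counted from the minimum at the reactant end of the path, by 0.5 kcal/mol, which counts as about the same.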